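Three bonds have to be made or broken in `C[S@@:7](=[O:9])[CH2:1][CH2:5]c1ccco1>>C[S:7][OH:9].c1coc([CH:5]=[CH2:1])c1`: H5-O9 forms, while H5-C5 and C1-S7 break. The step drawn here, read from left to right, is a sulfoxide syn elimination.

What is the reactant? `C[S@@:7](=[O:9])[CH2:1][CH2:5]c1ccco1` is a sulfoxide. S7 bears a methyl group, O9 and C1, and it is drawn with a defined configuration. O9 is drawn with a double bond to S7 and bears nothing else.

What links the sulfur to the far end of the molecule? C1 and C5 are two methylene groups in a row. C1 bears S7, and C5 bears a furan ring, a five-membered ring of four carbons and one oxygen. The ring is joined to C5 at the carbon next to its oxygen.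

Where does the hydrogen that moves start, and where does it end? H5 is one of the two hydrogens on C5, and its new partner is O9. Along the drawn skeleton, the path from O9 to H5 passes through S7, C1 and C5.

Which atoms stay out of the listed changes? The methyl group on S7 takes part in none of them, and neither does any atom of the furan ring. Neither side of the arrow shows a formal charge.

What is new in the products? One molecule gives two, `[CH2:1]=[CH:5]c1ccco1` and `C[S:7][OH:9]`. C5-C1 rises to a double bond, so C5 now bears one hydrogen and the furan ring, and C1 is a terminal methylene group. In the smaller molecule, S7-O9 drops to a single bond, O9 bears the former H5, and S7 bears the methyl group and O9.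

Electronic energies in the gas phase, barriers from the reactant at its lowest located minimum; both levels on geometries from B3LYP-D3(BJ)/def2-SVP.

This step's barrier reads 19.3 kcal/mol at B3LYP-D3(BJ)/def2-SVP and 27.5 kcal/mol at B3LYP-D3(BJ)/def2-TZVP, a move by +8.2 kcal/mol.

That move has a median of +6.5 kcal/mol in its class (60 steps computed alike) and runs from +5.7 kcal/mol to +7.4 kcal/mol in eight of ten: this step lies over the upper end of that span.

What to allow for on a next step of this class computed alike: 0.9 kcal/mol around the barrier at B3LYP-D3(BJ)/def2-SVP with the class's median added, as in eight of ten or more of these steps.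

On this step itself 19.3 kcal/mol with the median added gives 25.8 kcal/mol, 1.7 kcal/mol from the 27.5 kcal/mol at B3LYP-D3(BJ)/def2-TZVP: outside that allowance; without the median added the miss is 8.2 kcal/mol; this step is one of the 60 steps counted.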